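`CC(C)[C:7]1=[C:4](Cl)[C:8](=[O:5])[C:3](=[O:1])[O:2]1`

What does replacing the isopropyl group on C7 of `CC(C)[C:7]1=[C:4](Cl)[C:8](=[O:5])[C:3](=[O:1])[O:2]1` by the 3-fluorophenyl group of `O=C1OC(c2cccc(F)c2)=C(Cl)C1=O` do to the barrier for loss of carbon monoxide?

The drawn ring has five atoms: O2, C3, C8, C4 and C7. C3 carries O1, C8 carries O5, C4 carries chlorine, and C7 carries the group that varies. Two bonds break, O2-C3 and C3-C8, and C3 leaves with O1 as carbon monoxide. O2-C7 rises to a double bond, C4-C7 drops to a single bond, C8-C4 rises to a double bond, and C3-O1 rises to a triple bond. In the isopropyl case the remaining atoms end as `CC(C)[C:7](=[O:2])[C:4](Cl)=[C:8]=[O:5]`, with C7 as a ketone carbon bound to C4. C7 loses no bond of its own, and O2, right beside it, loses O2-C3.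

The forecaster reasoned that π density would shift across C7 on the way to the transition state. It reasoned that an aryl ring on C7 should spread this density, and that the ring should stay conjugated with the forming carbonyl and the ketene. The forecaster thought that the stretched transition state would gain from this conjugation by comparison with the reactant. The forecaster argued that an isopropyl group would offer no such delocalization. The forecaster assumed that the meta fluorine would alter this picture only mildly. The forecaster expected the 3-fluorophenyl member to have the lower barrier. The forecaster judged that the group stood too far from the breaking bonds for a large effect.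

Barriers are counted from the reactant at its lowest located minimum; unless something else is named they are given in electronic energy, in the gas phase, at ωB97M-V/def2-TZVP//B3LYP-D3(BJ)/def2-SVP. The blind forecast that the 3-fluorophenyl member would have the lower barrier does not hold: the barrier in electronic energy above the reactant at its lowest located minimum at ωB97M-V/def2-TZVP//B3LYP-D3(BJ)/def2-SVP in the gas phase for the 3-fluorophenyl member, 32.8 kcal/mol, is higher than that for the isopropyl member, 31.0 kcal/mol. As for the size of the gap, the blind forecast of 1.5 kcal/mol for the gap by which the 3-fluorophenyl member would lie below the other, both barriers taken in electronic energy above the reactant at its lowest located minimum at ωB97M-V/def2-TZVP//B3LYP-D3(BJ)/def2-SVP in the gas phase, came out 3.3 kcal/mol too large. From the isopropyl member to the 3-fluorophenyl member, the barrier in electronic energy above the reactant at its lowest located minimum at ωB97M-V/def2-TZVP//B3LYP-D3(BJ)/def2-SVP in the gas phase of the 3-fluorophenyl member lies 1.8 kcal/mol above that of the isopropyl member.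

Now the transition state of each member. Bond orders are Wiberg bond orders in the IAO basis, at B3LYP-D3(BJ)/def2-SVP. Set side by side, the two members are about the same in the O2-C3 distance, the C3-C8 distance, the mean share of their change in bond order that the two breaking bonds have made and the synchronicity, all at the transition state. Looking at the two breaking bonds, O2-C3 is further along than C3-C8 at the transition state of the 3-fluorophenyl member. On the position along the path, the transition state is late in both members. At the end of the step, the reaction energy in electronic energy between the separate, relaxed molecules of the two sides at ωB97M-V/def2-TZVP//B3LYP-D3(BJ)/def2-SVP in the gas phase for the isopropyl member, 19.0 kcal/mol, is lower than that for the 3-fluorophenyl member, 20.3 kcal/mol. Finally, the barrier in electronic energy above the reactant at its lowest located minimum at B3LYP-D3(BJ)/def2-SVP in the gas phase for the isopropyl member, 30.7 kcal/mol, is lower than that for the 3-fluorophenyl member, 35.1 kcal/mol.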